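`COC(=O)C[C:9]1([O:1]C(C)C)[N:6]=[N:5]1`

The ring carbon C9 of `COC(=O)C[C:9]1([O:1]C(C)C)[N:6]=[N:5]1` carries two groups: an isopropoxy group bound through O1 and a methylene group that leads on to the methyl ester. The other two ring atoms are N5 and N6, joined to each other by a double bond, and the three atoms make a three-membered ring.

The step as drawn is `COC(=O)C[C:9]1([O:1]C(C)C)[N:6]=[N:5]1>>COC(=O)C[C:9][O:1]C(C)C.[N:6]#[N:5]`. Two bonds break, C9-N6 and C9-N5, and N5 and N6 leave as `N#N`. What remains is `COC(=O)C[C:9][O:1]C(C)C`, with C9 bound to O1 and to the methylene carbon. The step drawn here, read from left to right, is a loss of dinitrogen from a diazirine to a carbene.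

What stays open is the energy of all this. How high does the barrier stand? How far does that number differ from one level to the next? And how do the two sides of the step compare?

Which geometries do the numbers rest on? The saddle point and the minima on both sides were optimised at B3LYP-D3(BJ)/def2-SVP, and the two other levels, PBE0-D3(BJ)/def2-SVP and PBE0-D3(BJ)/def2-TZVP, are single points on those geometries. The setting, unless another is named: electronic energy, B3LYP-D3(BJ)/def2-SVP, the gas phase, with a barrier measured from the reactant at its lowest located minimum.

What does leaving the geometry's own level do to the barrier? The first single point keeps the basis set and swaps the functional. In electronic energy in the gas phase, the change from B3LYP-D3(BJ)/def2-SVP to PBE0-D3(BJ)/def2-SVP//B3LYP-D3(BJ)/def2-SVP raises the barrier, counted from the reactant at its lowest located minimum, by 6.3 kcal/mol. The second keeps that new functional and changes the basis set too. In electronic energy in the gas phase, the change from B3LYP-D3(BJ)/def2-SVP to PBE0-D3(BJ)/def2-TZVP//B3LYP-D3(BJ)/def2-SVP raises the barrier, counted from the reactant at its lowest located minimum, by 3.2 kcal/mol.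

How high, then, is the barrier at each level? With the saddle point and the minima on both sides kept as optimised at B3LYP-D3(BJ)/def2-SVP, the barrier in electronic energy above the reactant at its lowest located minimum in the gas phase comes to 26.1 kcal/mol at B3LYP-D3(BJ)/def2-SVP, 32.4 kcal/mol at PBE0-D3(BJ)/def2-SVP and 29.3 kcal/mol at PBE0-D3(BJ)/def2-TZVP.

That leaves the two sides of the step, the reactant against the two separate products. At the geometry's own level, the step comes to a 4.0 kcal/mol reaction energy at B3LYP-D3(BJ)/def2-SVP in the gas phase, in electronic energy, between the separate, relaxed molecules of the two sides. With the functional swapped, the calculation has a 13.1 kcal/mol reaction energy at PBE0-D3(BJ)/def2-SVP//B3LYP-D3(BJ)/def2-SVP in the gas phase, in electronic energy, between the separate, relaxed molecules of the two sides. With the basis set changed too, the step stands at a 6.2 kcal/mol reaction energy at PBE0-D3(BJ)/def2-TZVP//B3LYP-D3(BJ)/def2-SVP in the gas phase, in electronic energy, between the separate, relaxed molecules of the two sides. Outside that comparison, ωB97M-V/def2-TZVP, which benchmarks usually find more accurate, gives this step a reaction energy of -1.8 kcal/mol on the same geometries. In electronic energy the step then lies too near zero to be called uphill or downhill.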